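How does this open chain close into a ring, and how high is the climb on the way?

Let us begin with what the drawing tells us, and read the groups off atom by atom. Here is the step, with labels on the reacting atoms: `CC(C)[C:9]#[N+:8][N-:7]/[CH:4]=[CH:1]/C>>CC(C)[C:9]1=[N:8][N:7]=[CH:4][C@H:1]1C`. On the left, C9 carries an isopropyl group and is joined by a triple bond to N8, which bears the positive formal charge. N8 is bonded to N7, which bears the negative formal charge. N7 sits on C4, a carbon with one hydrogen, and C4 is joined by a double bond to C1, which carries a methyl group and one hydrogen. So the two ends of the chain that meet are C9, with its isopropyl group, and C1, with its methyl group.

As drawn, from left to right, this step is a 1,5-electrocyclisation of an N-vinyl nitrile imine.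

The right-hand structure holds a five-membered ring and carries no formal charges. Its ring atoms are C9, N8, N7, C4 and C1. One new bond forms, C9-C1. N7-C4 rises to a double bond and C4-C1 drops to a single bond. C9-N8, drawn triple on the left, is drawn double on the right.

To follow this along the path, we need the convention for the numbers. First, unless the sentence names something else, read every energy as electronic energy at B3LYP-D3(BJ)/def2-SVP in the gas phase and every barrier as measured from the minimum at the reactant end of the path. Likewise, charges are IAO charges and bond orders are Wiberg bond orders in the IAO basis. The path runs in one stage.

Where does the transition state lie? 30% of the stretch of the path in which the bonds change lies before the transition state.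

How high is that saddle point? The calculation gives a barrier of 17.3 kcal/mol in electronic energy above the minimum at the reactant end of the path at B3LYP-D3(BJ)/def2-SVP in the gas phase. Beside it stands a barrier of 13.7 kcal/mol in electronic energy above the minimum at the reactant end of the path at ωB97M-V/def2-TZVP//B3LYP-D3(BJ)/def2-SVP in the gas phase.

How far has the forming bond C9-C1 got at that point? At the transition state the forming bond stands at 25% of its change in bond order; under 40% counts as early and over 60% as late, so it is early; the per cent of the stretch measures something else, the place on the way.

Where on the stretch does C9-C1 reach the middle of its change? C9-C1 is half changed at 49% of the stretch of the path in which the bonds change.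

Now keep your eye on C9 and C1. At 51% of the stretch of the path in which the bonds change, the electronic energy at B3LYP-D3(BJ)/def2-SVP in the gas phase is 13.0 kcal/mol above the minimum at the reactant end of the path, with C9-C1 at 2.16 Å (bond order 0.57).

Stay with the same pair of atoms. At 97% of that stretch the energy is -14.1 kcal/mol, with C9-C1 at 1.66 Å (bond order 0.93).

At 97% of that stretch the path is not yet at its end: the energy there lies 21.0 kcal/mol above the minimum at the product end of the path. The step as a whole has a reaction energy that comes to -35.1 kcal/mol in electronic energy between the minima at the two ends of the path at B3LYP-D3(BJ)/def2-SVP in the gas phase. On the same geometries the more reliable ωB97M-V/def2-TZVP gives this step a reaction energy of -47.2 kcal/mol.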